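`CC(C)(C)[CH:6]=[N+:3]=[N-:8].C1COC([C:5]#[CH:7])O1`

Take the two molecules as drawn and look at what sits on the reacting atoms. In the diazo compound, C6 carries one hydrogen and a tert-butyl group, and it is double-bonded to N3, the central nitrogen with the formal plus charge. N8, at the far end, carries the formal minus charge. In the alkyne, C7 is the terminal carbon with its hydrogen. Its neighbour C5 carries a ring of five atoms with two oxygens, attached through the carbon between those oxygens. So you have a tert-butyl group on one reacting carbon and that oxygen ring on the other. Here is the whole change, with the labels on the reacting atoms: `CC(C)(C)[CH:6]=[N+:3]=[N-:8].C1COC([C:5]#[CH:7])O1>>CC(C)(C)[C@H:6]1[N:3]=[N:8][C:5](C2OCCO2)=[CH:7]1`.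

As drawn, from left to right, this step is a 1,3-dipolar cycloaddition of a diazo compound to an alkyne.

Now read the right-hand side with me. C6-C7 forms and N8-C5 forms. The product ring has five atoms: C6, N3, N8, C5 and C7. In that ring, C6 keeps its hydrogen and its tert-butyl group, N3 and N8 are joined by a double bond, and C5 keeps the oxygen ring. C6-N3 drops to a single bond. C7-C5 is drawn triple on the left and double on the right.

You need two conventions for the numbers. The setting, unless another is named: electronic energy, B3LYP-D3(BJ)/def2-SVP, the gas phase, with a barrier measured from the complex of the two partners. Throughout, charges are IAO charges and bond orders are Wiberg bond orders in the IAO basis. The path runs in one stage.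

Start on the climb, and keep your eye on C6 and C7, and on N8 and C5. 26% into the stretch of the path in which the bonds change, the electronic energy at B3LYP-D3(BJ)/def2-SVP in the gas phase stands at 15.5 kcal/mol above the complex of the two partners; C6-C7 is 2.35 Å long (bond order 0.22), N8-C5 is 2.42 Å long (0.16).

Where does the transition state lie? The transition state is reached at 32% of the stretch of the path in which the bonds change.

How high is it? The climb comes out as a 16.1 kcal/mol barrier at B3LYP-D3(BJ)/def2-SVP in the gas phase, in electronic energy, above the complex of the two partners, with a 16.8 kcal/mol barrier at ωB97M-V/def2-TZVP//B3LYP-D3(BJ)/def2-SVP in the gas phase, in electronic energy, above the complex of the two partners beside it.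

And how far have the bond changes come there? Judged by how far the bond changes have come at the transition state, 25% on average (under 40% early, over 60% late), the transition state is early; the per cent of the stretch says where it lies on the way, which is another measure.

Now look at C6-C7 and N8-C5 once again, on the far side of the transition state. 97% into the stretch of the path in which the bonds change, the electronic energy at B3LYP-D3(BJ)/def2-SVP in the gas phase stands at 36.1 kcal/mol below the complex of the two partners; C6-C7 is 1.56 Å long (bond order 0.99), N8-C5 is 1.57 Å long (0.97).

From the point at 97% of that stretch the energy has 16.4 kcal/mol yet to fall to the minimum at the product end of the path. The calculation gives a reaction energy of -52.5 kcal/mol at B3LYP-D3(BJ)/def2-SVP in the gas phase, in electronic energy, between the minima at the two ends of the path.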